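`C=[C:8]=[CH2:9].C=N[CH2:7][NH2:5]`

Two bonds have to form, C8-H7 and C9-H5, and two have to break, H7-C7 and H5-N5. The hydrogen H7 leaves C7 of `C=N[CH2:7][NH2:5]` for the central carbon C8 of `C=[C:8]=[CH2:9]`, and H5 leaves N5 for the terminal carbon C9. In the same step C7-N5 rises to a double bond and C9-C8 drops to a single bond. The two molecules that emerge are `[H]/[N:5]=[CH:7]/N=C` and `C=[CH:8][CH3:9]`. At the saddle point the reacting atoms C7, H7, C8, C9, H5 and N5 form a ring of six atoms. This saddle point and the minima on both sides were optimised at B3LYP-D3(BJ)/def2-SVP, and every other level named here is a single point on those geometries. How high is the barrier to this double hydrogen transfer? What is the energy of the reaction? And how far do both numbers differ from one level to the next? Energies are given in electronic energy at B3LYP-D3(BJ)/def2-SVP in the gas phase, unless something else is named, and a barrier is counted from the separated molecules. The calculation gives a barrier of 29.9 kcal/mol in electronic energy above the separated molecules at B3LYP-D3(BJ)/def2-SVP in the gas phase. Between the two sides it finds a -20.1 kcal/mol reaction energy in electronic energy between the separate, relaxed molecules of the two sides at B3LYP-D3(BJ)/def2-SVP in the gas phase. The next level keeps the basis set of the optimisation. What does it make of the saddle point? On those geometries the single points yield a barrier of 35.5 kcal/mol in electronic energy above the separated molecules at B3LYP/def2-SVP//B3LYP-D3(BJ)/def2-SVP in the gas phase. Set against B3LYP-D3(BJ)/def2-SVP, B3LYP/def2-SVP//B3LYP-D3(BJ)/def2-SVP raises the barrier, counted from the separated molecules, by 5.6 kcal/mol, both in electronic energy in the gas phase. For the two sides, this level has a -19.9 kcal/mol reaction energy in electronic energy between the separate, relaxed molecules of the two sides at B3LYP/def2-SVP//B3LYP-D3(BJ)/def2-SVP in the gas phase. The last level in the series has another functional and another basis set. On the same geometries the single points come to a barrier of 42.2 kcal/mol in electronic energy above the separated molecules at ωB97M-V/def2-TZVP//B3LYP-D3(BJ)/def2-SVP in the gas phase. Set against B3LYP-D3(BJ)/def2-SVP, ωB97M-V/def2-TZVP//B3LYP-D3(BJ)/def2-SVP raises the barrier, counted from the separated molecules, by 12.3 kcal/mol, both in electronic energy in the gas phase. The two sides stand apart by a -18.9 kcal/mol reaction energy in electronic energy between the separate, relaxed molecules of the two sides at ωB97M-V/def2-TZVP//B3LYP-D3(BJ)/def2-SVP in the gas phase.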